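Begin at the hydroxymethyl group of the sugar in this step, `[Pd+:5]<-1([C@H:2](C(OC)=O)[CH2:1]c2c(=O)[nH]c(n(c2)[C@@H]2O[C@@H]([C@H]([C@@H]2C)O)CO)=O)<-[P:4](c2ccccc2)(CC[P:3]1(c1ccccc1)c1ccccc1)c1ccccc1>>[PdH+:5]<-1<-2(<-[P:3](CC[P:4]1(c1ccccc1)c1ccccc1)(c1ccccc1)c1ccccc1)<-[CH:1](=[CH:2]2C(=O)OC)c1cn(c(=O)[nH]c1=O)[C@H]1[C@H]([C@H](O)[C@H](O1)CO)C`. That group sits on a five-membered ring with one ring oxygen, and the ring carbons also carry a hydroxyl and a methyl. The ring carbon beside the oxygen holds a nitrogen of a pyrimidine ring with two carbonyls and a second ring nitrogen bearing hydrogen. Another carbon of that pyrimidine ring holds C1, which carries H1. C1 is bonded to C2, C2 carries a methyl ester, and C2 is the carbon on Pd5. What happens here is the loss of a beta hydrogen from a cationic palladium alkyl to the metal. At the start Pd5 carries bis(diphenylphosphino)ethane. The energies and geometries were obtained with the neural network potential OrbMol v2. By the drawing, Pd5-H1 forms, and C1-H1 breaks; C1 joins Pd5 as part of the bound alkene. This is a single step of the cycle, from a complex taken as already formed. Does H1 already touch the metal before the step begins? At the start H1 and C1 are held by Pd5 in an agostic contact that is not drawn. What stands opposite each phosphorus on the metal? At the start C2 stands across Pd5 from P4, at the end the former H1 from P3, and no rearranged form was computed. How do the ester and the pyrimidine ring lie on the new alkene? At the end the two groups on the bound alkene stand on one side of the double bond. Now follow the moving hydrogen through the three points. C1-H1 is 1.22 Å at the outset and 1.73 Å at the top, and at the top Pd5-H1 is 1.58 Å, at the finish 1.57 Å. At the top the angle C1-H1-Pd5 is 88°, at the finish 74°. The carbon frame comes next. Pd5-C1 passes from 2.30 Å at the outset to 2.31 Å at the top, and Pd5-C2 runs from 2.05 Å through 2.16 Å at the top to 2.27 Å. C2-C1 moves from 1.50 Å through 1.41 Å at the top to 1.38 Å. Then look at the two phosphorus atoms. At the outset Pd5-P3 is 2.27 Å, at the top 2.35 Å, at the finish 2.38 Å, while at the outset Pd5-P4 is 2.34 Å, at the top 2.28 Å, at the finish 2.24 Å. Now for the energies. OrbMol v2 aims to copy ωB97M-V/def2-TZVPD; a small network trained at that level on like steps corrected the electronic energies. The whole bears one positive charge overall, with no counterion. Barriers start from the first minimum, in gas-phase electronic energy. The step takes a climb of 4.1 kcal/mol to the saddle point. A single starting conformer stands behind the barrier. Counted from the start, the final form is 2.5 kcal/mol higher. Two remarks end this note. In one direction, forward or back, the barrier is near the error of the method. Zero-point energy is missing from the electronic energies, while a hydrogen moves in this step.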